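As drawn, `C[C@:3]1([CH2:4]O)[O:8][CH2:2]1` is a three-membered ring of C3, O8 and C2. C3 carries a methyl group and the hydroxymethyl carbon C4, while C2 is a plain methylene. The product `C[C-:3]=[O+:8][CH2:2][CH2:4]O` is an open chain in which C3 keeps only its methyl group and O8.

Which bonds have to change? The ring bond C3-C2 breaks. C3-C4 breaks as well, and C4-C2 forms. The hydroxymethyl group thus moves from one ring carbon to its neighbour while the ring opens, and C2, C3 and C4 are the three atoms of the ring at the transition state.

What would one expect from the structures alone? The forecaster reasoned that the product, with its divalent carbon, should lie well above the reactant. It reasoned that the transition state should therefore come late. The forecaster pictured the new link from C4 to C2 as already well made and the old link from C4 to C3 as strongly stretched, and it expected the forming bond to be the slightly shorter of the two. It concluded that the forming bond would have covered more of its way than the breaking one. The forecaster judged the step unfavourable throughout, and it expected a high barrier.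

How long are these bonds at the saddle point? The optimised structure has 1.89 Å for C4-C2 and 1.89 Å for C3-C4 and 1.83 Å for C3-C2 at the transition state. On the forming bond, the forecast of 2.05 Å for C4-C2 was 0.16 Å too long. The forecast of 2.10 Å for C3-C4 was 0.21 Å too long.

How far has each migrating contact come? For what follows, by bond order is meant the Wiberg bond order in the IAO basis, by charge the IAO charge, at B3LYP-D3(BJ)/def2-SVP. In the calculation C4-C2 has made 48% of its change in bond order at the transition state, and C3-C4 has made 51% of its change in bond order. Regarding the sequence, along the path C3-C4 and C4-C2 change together. As to which of the two has the advantage, the blind forecast that C4-C2 would be further along than C3-C4 at the transition state does not hold: C3-C4 and C4-C2 are about equally far along at the transition state.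

Where between the two ends does the saddle point lie? By the computed bond orders the transition state is central, and the path has a single stage.

Where does the step end, and how high is the climb? For the energies, the level is ωB97M-V/def2-TZVP//B3LYP-D3(BJ)/def2-SVP in the gas phase and the energies are given in electronic energy, unless something else is named; a barrier is counted from the minimum at the reactant end of the path. The open chain is reached with a 49.1 kcal/mol reaction energy in electronic energy between the minima at the two ends of the path at ωB97M-V/def2-TZVP//B3LYP-D3(BJ)/def2-SVP in the gas phase. The migration itself has a barrier in electronic energy above the minimum at the reactant end of the path at ωB97M-V/def2-TZVP//B3LYP-D3(BJ)/def2-SVP in the gas phase that comes to 99.5 kcal/mol. Against that figure, the blind forecast of 68.0 kcal/mol for the barrier in electronic energy above the minimum at the reactant end of the path at ωB97M-V/def2-TZVP//B3LYP-D3(BJ)/def2-SVP in the gas phase was 31.5 kcal/mol too low.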